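`C=CC[N+:7](=[CH2:2])[O-:4].FC(F)(F)[CH:3]=[CH2:8]`

The atoms in which the bonds change make up a ring of five: C2, N7 and O4 of one partner, C3 and C8 of the other. In `C=CC[N+:7](=[CH2:2])[O-:4]` the nitrogen N7 carries a formal positive charge, is drawn with a double bond to the methylene carbon C2, holds the formally negative oxygen O4 and bears an allyl group that takes no part in the step. In `FC(F)(F)[CH:3]=[CH2:8]` the carbon C3 bears the trifluoromethyl group and is drawn with a double bond to the methylene end C8. The product `C=CC[N:7]1[CH2:2][C@H:3](C(F)(F)F)[CH2:8][O:4]1` is a saturated ring of five atoms, in which the carbon with the trifluoromethyl group has become a stereocentre next to C2. Reading the two sides against each other gives the list of changes. C2-C3 forms. O4-C8 forms. C2-N7 drops to a single bond, and C3-C8 drops to a single bond. The transition state has the exo shape.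

The drawn structures leave several things open. How high is the barrier? Where on the path does the transition state lie? Do the two new bonds change together or one after the other? To follow the bonds a measure is needed: by bond order is meant the Wiberg bond order in the IAO basis, by charge the IAO charge. For the energies a convention is needed as well: what follows is electronic energy at B3LYP-D3(BJ)/def2-SVP in the gas phase wherever nothing else is named, with each barrier counted from the complex of the two partners.

The place to start is the reactant end of the path, where the thing to look at is how the two carbon ends and the oxygen stand to each other across the open ring. In the calculation, 2% into the stretch of the path in which the bonds change, the electronic energy at B3LYP-D3(BJ)/def2-SVP in the gas phase stands at 2.9 kcal/mol above the complex of the two partners; C2-C3 is 2.89 Å long (bond order 0.05), O4-C8 is 2.54 Å long (0.07).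

The next thing to look at is the top of the profile. As to its place, the transition state comes at 54% of the stretch of the path in which the bonds change. The optimised saddle point stands for a barrier in electronic energy above the complex of the two partners at B3LYP-D3(BJ)/def2-SVP in the gas phase that comes to 11.0 kcal/mol. A single-point energy on the same geometry yields a barrier in electronic energy above the complex of the two partners at ωB97M-V/def2-TZVP//B3LYP-D3(BJ)/def2-SVP in the gas phase that comes to 13.5 kcal/mol.

Beyond the top, the quantities to watch are again the two contacts that close the ring, one between carbon atoms and one between oxygen and carbon, now at the product end of the path. There, 99% into the stretch of the path in which the bonds change, the electronic energy at B3LYP-D3(BJ)/def2-SVP in the gas phase stands at 18.6 kcal/mol below the complex of the two partners; C2-C3 is 1.65 Å long (bond order 0.91), O4-C8 is 1.54 Å long (0.90).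

What remains is the question of sequence for the two new bonds. It is settled by following both bond orders over the whole stretch, and the computed result is that along the path O4-C8 and C2-C3 change together.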